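On seeing `c1(cc2c([nH]1)ccc(Cl)c2)-c1ccc2c(n1)[c:5](c(Cl)cc2Cl)[O-:2].[CH2:3](C=C)[Br:9]>>[nH]1c(-c2ccc3c(n2)[c:5](c(Cl)cc3Cl)[O:2][CH2:3]C=C)cc2c1ccc(c2)Cl.[Br-:9]`, the forecaster reasoned that O2 would attack C3 from the back and push out bromide along the same line. In the reactants O2 is bonded to C5 of the fused ring system and carries the negative charge, and C3 is the methylene carbon bonded to Br9. Two chlorines stand on the same ring as C5. In the products O2 is bonded to both C5 and C3, and Br9 is a bromide ion. As drawn, O2-C3 forms and C3-Br9 breaks.

As drawn, the step is a substitution of halide by an aryloxide.

The forecaster reasoned that the charge on the oxygen would be spread over the fused rings and helped by the chlorines. It thought this anion should be much less reactive than a simple alkoxide. The forecaster argued that C3 should be an easy target as a primary allylic carbon, and that bromide should leave readily. It thought the neighbouring vinyl group should help at the transition state. The forecaster concluded that the barrier should lie above that of a localised oxygen anion. The forecaster reasoned that an exothermic step would limit the stretch of C3-Br9 in the transition state, and that O2-C3 would stay long beside a finished ether bond.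

OrbMol v2 (a neural network potential) supplied energies and coordinates. Values are gas-phase electronic energy, measured from the two partners' complex, if nothing else is said.

For the height of this step, the calculation finds a barrier of 20.3 kcal/mol. The blind forecast of 13.0 kcal/mol for the barrier turned out 7.3 kcal/mol too low. The path was traced from one starting conformer.

Now the structure at the saddle point, which has O2-C3-Br9 at 168° at the saddle. Wiberg bond orders and charges were taken from GFN2-xTB. The same structure carries O2-C3 with a bond order of 0.33 at the saddle point and C3-Br9 with a bond order of 0.41. On the ring side of the oxygen stands O2-C5 with a bond order of 1.35.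

For the carbon-oxygen bond, the product side has O2-C3 at 1.45 Å at the path's product end, and the computed saddle point has O2-C3 at 1.97 Å at the transition state. The forecast of 2.02 Å for O2-C3 ended up 0.05 Å too long.

Over at the bromine, the reactant side shows a C3-Br9 separation of 1.97 Å in the path's first minimum, set beside C3-Br9 measuring 2.55 Å in the transition state. The guess of 2.33 Å for C3-Br9 proved 0.22 Å too short. The potential imitates ωB97M-V in def2-TZVPD.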